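Which bonds must be made and broken in `CC[C:3]1=[CH:4][CH:5]=[CH:1]C1.C[N:7]=[CH2:6]>>CC[C@@:3]12C[C@@H:1]([CH:5]=[CH:4]1)[N:7](C)[CH2:6]2`, and what are the molecules on its two sides?

The step drawn here, read from left to right, is a hetero-Diels-Alder reaction of a diene with a heterodienophile.

Two bonds form, C3-C6 and C1-N7, and each joins an end of the diene to an end of the heterodienophile. No atom pair comes apart, yet three double bonds are gone: C3-C4, C5-C1 and C6-N7 each drop to a single bond, while C4-C5 rises to a double bond.

The left side holds two molecules. The diene `CC[C:3]1=[CH:4][CH:5]=[CH:1]C1` is a cyclopentadiene, a five-membered ring of carbon atoms made up of C3, C4, C5, C1 and one methylene carbon that closes the ring between C1 and C3. An ethyl group stands on C3, whereas C1 carries one hydrogen. The heterodienophile `[CH2:6]=[N:7]C` is an imine: C6 is its methylene end, and N7 carries a methyl group.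

The right side holds one molecule, `CC[C@:3]12[CH:4]=[CH:5][C@H:1](C1)[N:7](C)[CH2:6]2`, a bicyclic tertiary amine. Its six-membered ring consists of C1, C5, C4, C3, C6 and N7, and the methylene carbon of the former diene ring spans C1 and C3 as a one-atom bridge. C1 and C3 are the two bridgeheads, and both are stereocentres as drawn.

Everything here is at B3LYP-D3(BJ)/def2-SVP in the gas phase, the geometries and harmonic frequencies too; in this class two molecules become one; both reaction energies are differences between the separate, relaxed molecules of the two sides, product side less reactant side. This step's reaction energy is -18.2 kcal/mol in electronic energy and -13.2 kcal/mol with zero-point energy: a correction of +5.0 kcal/mol. Every vibration keeps some energy even at absolute zero, its zero-point energy; two molecules end as one, so free motion has turned into further vibrations, and the product side holds more zero-point energy. Taking every class together, over 22,029 computed steps in which two molecules become one, none larger than 28 non-hydrogen atoms, the middle one of the corrections is +4.5 kcal/mol; four in five stay between +3.4 kcal/mol and +5.6 kcal/mol; for a step whose class is not counted, that gives: electronic reaction energy plus 4.5 kcal/mol, margin 1.1 kcal/mol. That count is mostly of cycloadditions, though, and a whole class of any kind can lie outside its margin. Within the class, over 648 counted steps, the correction has its median at +5.0 kcal/mol; +3.4 kcal/mol to +5.7 kcal/mol holds four of five; this step's own correction lies inside that range. For a further step of the class: add 5.0 kcal/mol to its electronic reaction energy to obtain the one with zero-point energy; margin 1.6 kcal/mol (how far that range reaches from its median); a margin here is on the correction alone, not on the reaction energy's own accuracy. Here the rule by the count of molecules yields -13.7 kcal/mol and the calculation -13.2 kcal/mol: a gap of 0.5 kcal/mol, inside that rule's margin of 1.1 kcal/mol. With the class's median, -18.2 kcal/mol plus 5.0 kcal/mol, the estimate for this step, -13.2 kcal/mol, meets the computed value to the tenth; the nearer estimate is the class's.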